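Two directly bonded carbons, each carrying three heteroatom groups beside their shared bond, are the reacting centres of `N[C:9](N)([OH:8])[C:1](O)(O)[NH2:5]>>N[C:9](N)([NH2:5])[C:1](O)(O)[OH:8]`. A carbon-nitrogen bond forms, a carbon-oxygen bond forms, a carbon-nitrogen bond breaks and a carbon-oxygen bond breaks: this step and the other members of its class, steps that start from one molecule, taken from two public data sets and computed anew, share this pattern of bonds. For the class it counts which bonds change and which of them share an atom, nothing else in the molecule; no member has more than 10 non-hydrogen atoms. The reactant `N[C:9](N)([OH:8])[C:1]([NH2:5])(O)O` is a two-carbon chain in which every position on carbon holds a heteroatom, every bond is drawn single and no atom has a formal charge. C9 bears two amino groups and the hydroxyl group of O8, an oxygen with one hydrogen. C1 bears two hydroxyl groups and the amino group of N5, a nitrogen with two hydrogens. On each carbon the labelled group is the odd one among the three: oxygen on C9 beside two nitrogens, nitrogen on C1 beside two oxygens. The step exchanges these two groups between the carbons. C9-O8 breaks and C1-N5 breaks; C9-N5 forms and C1-O8 forms. At the saddle point C9, O8, C1 and N5 form a ring of four atoms. New in the product `N[C:9](N)([NH2:5])[C:1](O)(O)[OH:8]` are C9-N5 and C1-O8, and C9 now bears three amino groups and C1 three hydroxyl groups. The geometries come from B3LYP-D3(BJ)/def2-SVP; the barriers, electronic energies in the gas phase, count from the minimum at the reactant end of the path. The barrier of this step: 91.7 kcal/mol at M06-2X/def2-TZVP; 88.6 kcal/mol at ωB97M-V/def2-TZVP; the move, -3.1 kcal/mol. Among the 107 steps of its class computed alike the median move is -2.1 kcal/mol; between -3.6 kcal/mol and -0.8 kcal/mol lie eight of ten: this step lies inside that span. For a next step computed alike expect the barrier at ωB97M-V/def2-TZVP within 1.5 kcal/mol of its barrier at M06-2X/def2-TZVP plus the class's median: the sum lay that near in eight of ten or more of the steps counted. Taken as it is, this step's barrier at M06-2X/def2-TZVP misses the one at ωB97M-V/def2-TZVP by 3.1 kcal/mol; the sum with the median, 89.6 kcal/mol, is 1.0 kcal/mol off, within the allowance. This step belongs to the 107 steps counted.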